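`[H]/N=[C:5](\C)[C:6](=C)/[C:9](C)=[N:2]/N`

A methyl group and a doubly bonded imine nitrogen sit on C5, a doubly bonded methylene group sits on C6, and a methyl group and a doubly bonded N2 sit on C9 in the step `[H]/N=[C:5](\C)[C:6](=C)/[C:9](C)=[N:2]/N>>[H]/N=[C:5](\C)[N:2](N)[C:9](C)=[C:6]=C`. By its class are meant the steps of two public data sets, computed anew, that share its pattern of bonds formed, broken and changed in order between the same elements. The reactant is an open chain with C6 in the middle, joined by single bonds to C5 and to C9, and it holds no ring. One end of this chain is an imine whose nitrogen carries a hydrogen. The other end is a hydrazone: C9 is doubly bonded to N2, and N2 bears an amino group. C6 itself carries no hydrogen, and its methylene group stands between the two nitrogen-bearing ends as a branch. Four bonds change, and all of them lie among C5, C6, C9 and N2. C5-N2 forms as a new bond, and C6-C5 breaks. The carbon C5 passes from C6 to N2, taking along its methyl group and its imine nitrogen, whose double bond to C5 stays as drawn. C9-C6 rises to a double bond, and C9-N2 drops to a single bond. The amino group stays on N2, and each hydrogen stays on the atom that holds it in the reactant. At the saddle point the reacting atoms form a ring of four atoms. What is new in the product is an allene, running from C9 through C6 to the methylene carbon, with the methyl group on C9; N2 now bears three single bonds, to C5, to C9 and to its amino group. Gas phase, electronic energies, barriers from the minimum at the reactant end of the path; the geometries come from B3LYP-D3(BJ)/def2-SVP. This step's barrier is 60.8 kcal/mol at B3LYP/def2-SVP and 61.1 kcal/mol at B3LYP-D3(BJ)/def2-SVP: it moves by +0.3 kcal/mol. For that change the class's median is -0.1 kcal/mol over 282 steps computed alike; eight of ten lie between -0.8 kcal/mol and +0.5 kcal/mol; this step lies inside that span. A small median move, -0.1 kcal/mol: what counts on a next step of this class computed alike is the allowance, 0.7 kcal/mol around the barrier at B3LYP/def2-SVP with the median added: it held in eight of ten or more of these steps. For this step too the sum came within the allowance: 60.7 kcal/mol, 0.4 kcal/mol from its barrier at B3LYP-D3(BJ)/def2-SVP; without the median added the miss is 0.3 kcal/mol; this step is itself among the 282 steps counted.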